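`CC(C)/[CH:8]=[S+:5]/[O-:9].c1coc([CH:6]=[CH2:1])n1`

On the board goes the ring of five reacting atoms, C8, S5, O9, C1 and C6, and with it the reaction `CC(C)/[CH:8]=[S+:5]/[O-:9].c1coc([CH:6]=[CH2:1])n1>>CC(C)[C@H:8]1[S:5][O:9][CH2:1][C@H:6]1c1ncco1`. The step drawn here, read from left to right, is a 1,3-dipolar cycloaddition of a sulfine (a thiocarbonyl oxide) to an alkene.

Let us read the partners one at a time. In `CC(C)/[CH:8]=[S+:5]/[O-:9]` the carbon C8 carries an isopropyl group and a hydrogen and is double-bonded to S5. S5 bears the formal positive charge, and O9, bonded to S5, bears the formal negative charge. In `[CH2:1]=[CH:6]c1ncco1` the double bond runs from the methylene end C1 to C6, and C6 also carries a hydrogen and a ring. That ring has five members, with one oxygen and one nitrogen among them.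

Now the other side of the arrow, `CC(C)[C@H:8]1[S:5][O:9][CH2:1][C@H:6]1c1ncco1`. Here S5 is bonded to C8 and O9, O9 to S5 and C1, C1 to O9 and C6, and C6 to C1 and C8. The isopropyl group stays on C8, and the ring of the alkene stays on C6. Reading the two sides against each other, we see that two bonds form: C8-C6 forms, and O9-C1 forms. C8-S5 drops to a single bond, and C6-C1 drops to a single bond. The transition state we follow is endo, with these five atoms in its ring.

What follows is electronic energy at B3LYP-D3(BJ)/def2-SVP in the gas phase wherever nothing else is named, with each barrier counted from the complex of the two partners. Bond orders are Wiberg bond orders in the IAO basis.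

The pairs to watch are C8 with C6 and O9 with C1. At 26% of the stretch of the path in which the bonds change the electronic energy at B3LYP-D3(BJ)/def2-SVP in the gas phase is 9.0 kcal/mol above the complex of the two partners, with C8-C6 at 2.59 Å (bond order 0.10), O9-C1 at 2.25 Å (0.17).

Where does the transition state lie? The transition state lies at 50% of the stretch of the path in which the bonds change.

How high is the transition state? For the ring of C8, S5, O9, C1 and C6 at that saddle point, the calculation finds a 14.1 kcal/mol barrier in electronic energy above the complex of the two partners at B3LYP-D3(BJ)/def2-SVP in the gas phase, and beside it stands a 22.9 kcal/mol barrier in electronic energy above the complex of the two partners at ωB97M-V/def2-TZVP//B3LYP-D3(BJ)/def2-SVP in the gas phase.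

How far have the bond changes come at the transition state? Judged by how far the bond changes have come, the transition state is early.

At which points of the stretch are the new bonds C8-C6 and O9-C1 half changed? C8-C6 is half changed at 62% of the stretch of the path in which the bonds change, and O9-C1 is half changed at 52% of that stretch.

How many stages does the path have? The path has a single stage.

We return to the pairs C8-C6 and O9-C1. At 76% of the stretch of the path in which the bonds change the electronic energy at B3LYP-D3(BJ)/def2-SVP in the gas phase is 1.0 kcal/mol above the complex of the two partners, with C8-C6 at 2.07 Å (bond order 0.67), O9-C1 at 1.62 Å (0.83). At 76% of that stretch the path is not yet at its end: the energy there lies 31.5 kcal/mol above the minimum at the product end of the path. The calculation gives a reaction energy in electronic energy between the minima at the two ends of the path at B3LYP-D3(BJ)/def2-SVP in the gas phase that comes to -30.5 kcal/mol. A basis as small as def2-SVP describes oxidised sulfur poorly. B3LYP-D3(BJ)/def2-SVP puts this step's reaction energy too low: on the same geometries ωB97M-V/def2-TZVP gives -25.4 kcal/mol.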